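Which bonds have to be made and broken, by atom label, in `CC[CH:6]=[C:5]=O.CC(C)[CH:4]=[C:3]=O>>CC[C@H:6]1[C:5](=O)[C@H:4](C(C)C)[C:3]1=O`?

Two bonds have to be made: C6-C3 forms, and C5-C4 forms. On the other side of the ledger, C6-C5 drops to a single bond, and C4-C3 drops to a single bond. The step drawn here, read from left to right, is a [2+2] cycloaddition of two ketenes to a cyclobutane-1,3-dione. Start with the left-hand molecule of the drawing. It is a ketene: C5 carries a double bond to oxygen and a double bond to C6, and C6 carries one hydrogen and an ethyl group. The right-hand molecule is a ketene too: C3 carries a double bond to oxygen and a double bond to C4, and C4 carries one hydrogen and an isopropyl group. On the product side stands one molecule with a four-membered ring. Its ring atoms, in order, are C6, C5, C4 and C3. Each of C5 and C3 is a ketone carbon bonded to C6 and C4. C6 is bonded to a hydrogen, the ethyl group, C5 and C3, and C4 is bonded to a hydrogen, the isopropyl group, C5 and C3. Both C6 and C4 are drawn as stereocentres with a specified configuration.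

The geometries come from B3LYP-D3(BJ)/def2-SVP and stay the same at both levels; the comparison is of electronic energies in the gas phase; each reaction energy is taken between the separate, relaxed molecules of the two sides. For this step the calculation gives a reaction energy of -31.5 kcal/mol at B3LYP-D3(BJ)/def2-SVP and of -23.5 kcal/mol at B3LYP-D3(BJ)/def2-TZVP: a shift of +8.0 kcal/mol. In this class, with 52 steps counted, the median shift is +6.9 kcal/mol and eight of ten fall between +6.0 kcal/mol and +8.0 kcal/mol; this step, not one of those counted, lies at the upper end of that span. For a further step in this class, its reaction energy at B3LYP-D3(BJ)/def2-SVP plus 6.9 kcal/mol stands for the one at B3LYP-D3(BJ)/def2-TZVP, with a margin of 1.1 kcal/mol (how far that span reaches from its median); the margin tells how well the one level can stand in for the other in this class, not how accurate either is. On this step: -31.5 kcal/mol plus 6.9 kcal/mol gives -24.6 kcal/mol, where B3LYP-D3(BJ)/def2-TZVP gives -23.5 kcal/mol; the two values lie 1.1 kcal/mol apart, inside the margin. B3LYP-D3(BJ)/def2-TZVP puts this step's reaction energy too high: on the same geometries ωB97M-V/def2-TZVP gives -30.0 kcal/mol.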